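In the diene `C/[CH:3]=[CH:8]/[CH:1]=[CH:5]/Cl` a chlorine sits on the terminal carbon C5 and a methyl group on the other terminal carbon, C3. In the aldehyde `c1coc(C[CH:2]=[O:4])n1` the carbonyl carbon C2 carries a methylene group joined to an oxazole ring. The step as drawn is `C/[CH:3]=[CH:8]/[CH:1]=[CH:5]/Cl.c1coc(C[CH:2]=[O:4])n1>>C[C@H:3]1[CH:8]=[CH:1][C@@H:5](Cl)[C@H:2](Cc2ncco2)[O:4]1`. The step drawn here, read from left to right, is a hetero-Diels-Alder reaction of a diene with a heterodienophile. Two bonds form, C5-C2 and C3-O4, and they close a six-membered ring that holds O4. In the drawn product C1-C8 rises to a double bond, while C5-C1, C8-C3 and C2-O4 each drop to a single bond. The chlorine-bearing C5 is now bonded to C2, which keeps the oxazolylmethyl arm, and the methyl-bearing C3 is bonded to O4.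

From these structures the forecaster reasoned that the chlorine would make C5 a poorer nucleophile toward C2. The methyl group on C3 was thought to give slight activation at the end bonding to oxygen. The forecaster judged the aldehyde to be essentially unactivated. The oxazolylmethyl group was thought to neither conjugate with the carbonyl nor polarize it strongly. The forecaster argued that a carbonyl would be a less willing partner than an alkene because its pi bond would be strong. The forecaster expected little help for the barrier in the absence of a Lewis acid or strongly donating diene substituents. The forecaster expected less driving force than in an all-carbon case because one of the two pi bonds lost would be a carbonyl pi bond. Lost diene conjugation and adjacent substituents in the ring should trim the gain further.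

For the energies, the level is ωB97M-V/def2-TZVP//B3LYP-D3(BJ)/def2-SVP in the gas phase, the energies are given in electronic energy and a barrier is counted from the separated molecules, unless something else is named. The calculation finds a 19.2 kcal/mol barrier at ωB97M-V/def2-TZVP//B3LYP-D3(BJ)/def2-SVP in the gas phase, in electronic energy, above the separated molecules. The blind forecast of 29.0 kcal/mol for the barrier in electronic energy above the separated molecules at ωB97M-V/def2-TZVP//B3LYP-D3(BJ)/def2-SVP in the gas phase was 9.8 kcal/mol too high.

Zero-point energy enters the next figure, a 21.6 kcal/mol barrier at ωB97M-V/def2-TZVP//B3LYP-D3(BJ)/def2-SVP in the gas phase, in electronic energy with zero-point energy, above the separated molecules. The enthalpy gives a 20.5 kcal/mol barrier at ωB97M-V/def2-TZVP//B3LYP-D3(BJ)/def2-SVP in the gas phase, in enthalpy, above the separated molecules. The quantity that enters a rate expression subtracts temperature times the entropy of activation from the heat of activation. The harmonic treatment comes to a 35.6 kcal/mol barrier at ωB97M-V/def2-TZVP//B3LYP-D3(BJ)/def2-SVP in the gas phase, in free energy (harmonic, 1 atm), above the separated molecules. The low-mode treatment comes to a 36.2 kcal/mol barrier at ωB97M-V/def2-TZVP//B3LYP-D3(BJ)/def2-SVP in the gas phase, in free energy (low modes after Grimme, 1 atm), above the separated molecules. With the standard state as the remaining choice, the two treatments yield a 34.4 kcal/mol barrier at ωB97M-V/def2-TZVP//B3LYP-D3(BJ)/def2-SVP in the gas phase, in free energy (low modes after Grimme, 1 M), above the separated molecules and a 33.7 kcal/mol barrier at ωB97M-V/def2-TZVP//B3LYP-D3(BJ)/def2-SVP in the gas phase, in free energy (harmonic, 1 M), above the separated molecules.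

The step has a reaction energy of -26.2 kcal/mol at ωB97M-V/def2-TZVP//B3LYP-D3(BJ)/def2-SVP in the gas phase, in electronic energy, between the minima at the two ends of the path. The same path shows a reaction energy of -22.2 kcal/mol at B3LYP-D3(BJ)/def2-SVP in the gas phase, in electronic energy, between the minima at the two ends of the path. The full reaction shows a reaction energy of -30.4 kcal/mol at ωB97M-V/def2-TZVP//B3LYP-D3(BJ)/def2-SVP in the gas phase, in electronic energy, between the separate, relaxed molecules of the two sides. The blind forecast of -15.0 kcal/mol for the reaction energy in electronic energy between the separate, relaxed molecules of the two sides at ωB97M-V/def2-TZVP//B3LYP-D3(BJ)/def2-SVP in the gas phase was 15.4 kcal/mol too high.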